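What could the forecaster see? The drawn structures, the list of bonds that change, the method and the medium. It saw no number. I start from the same place.

The reactant is `C=[C:3]=[C:2](C)[CH:5](N)[CH:7]=O`. C5 carries the amino group and the formyl carbon C7. C5 is joined to C2, which bears the methyl group. C2 is joined to C3, the middle carbon of the allene. The product is `C=[C:3]([CH:7]=O)/[C:2](C)=[CH:5]\N`. There the formyl group sits on C3. I commit to the bookkeeping. C3-C7 forms. C7-C5 breaks. C2-C5 rises to a double bond. C3-C2 drops to a single bond. The formyl group moves across C2, from one end of a three-carbon unit to the other. The reacting atoms C3, C2, C5 and C7 make a ring of four atoms at the transition state.

Now the forecast. The forecaster reasoned that a migrating carbonyl carbon could take up electron density while it bridges C3 and C5. It reasoned that the nitrogen lone pair should relieve C5 as the old bond stretches. It thought that the middle allene carbon would welcome a new bond. The forecaster expected the product to gain conjugation, so the step should run strongly downhill. From these points the forecaster expected a barrier beneath that of an unassisted alkyl shift. For the geometry, the forecaster pictured C7 bridging. It expected the forming bond to be somewhat longer than the breaking one, since the downhill character should pull the structure toward the reactant side. It thought both partial bonds would stay long and alike, so it guessed a central transition state.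

Now the calculation. I take geometry before energy. The new bond is my starting question. The optimised saddle point has C3-C7 at 2.10 Å at the transition state. On this distance, the forecast of 2.20 Å for C3-C7 is 0.10 Å longer than the calculated value and counts as a hit. Then the old bond. In the same structure I find C7-C5 at 2.08 Å. The forecast of 2.05 Å for C7-C5 is 0.03 Å shorter than the calculated value and counts as a hit.

Lengths alone do not tell me how much bonding is left. I need bond orders, and a convention for them: charges are IAO charges and bond orders are Wiberg bond orders in the IAO basis, at B3LYP-D3(BJ)/def2-SVP. The computed values are a bond order of 0.37 for C3-C7 at the transition state and a bond order of 0.34 for C7-C5. The two bonds of the carbon frame show a bond order of 1.19 for C2-C5 and a bond order of 1.23 for C3-C2. How far along is each migrating bond? C3-C7 stands at 34% of its change in bond order. C7-C5 stands at 65% of its change in bond order. At the transition state, C7-C5 is further along than C3-C7. Across both, the two forming and breaking bonds have made 50% of their change in bond order on average at the transition state. Where on the path does that put the saddle point? The blind forecast that the transition state would be central holds: this is a central transition state.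

I check the course of the path. The path runs in one stage. The saddle point has a single imaginary frequency of 566i cm-1.

Energy is what remains. A convention again: unless something else is named, an energy here is an electronic energy at ωB97M-V/def2-TZVP on geometries from B3LYP-D3(BJ)/def2-SVP in the gas phase, and a barrier is counted from the minimum at the reactant end of the path. From end to end the calculation finds a -18.2 kcal/mol reaction energy in electronic energy between the minima at the two ends of the path at ωB97M-V/def2-TZVP//B3LYP-D3(BJ)/def2-SVP in the gas phase. Now the height of the climb. The migration has a barrier in electronic energy above the minimum at the reactant end of the path at ωB97M-V/def2-TZVP//B3LYP-D3(BJ)/def2-SVP in the gas phase that comes to 53.1 kcal/mol. Set against that figure, the blind forecast of 33.0 kcal/mol for the barrier in electronic energy above the minimum at the reactant end of the path at ωB97M-V/def2-TZVP//B3LYP-D3(BJ)/def2-SVP in the gas phase lies 20.1 kcal/mol under the calculated value.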